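Question: how is the barrier for the cleavage of `O=C1CC(O)N1` into `C=CO` and `N=C=O` estimated from its class of reactions, and how does that estimate compare with the calculation?

How far can a class's median stand in for one of its members? The answer starts from the drawings. The labelled reaction is `O=[C:7]1[NH:9][CH:5](O)[CH2:2]1>>O[CH:5]=[CH2:2].O=[C:7]=[NH:9]`. The reactant `O=[C:7]1[NH:9][CH:5](O)[CH2:2]1` is a ring of four atoms: C7, N9, C5 and C2. C7 carries the doubly bonded oxygen, and C5 carries the hydroxyl group. On the product side C5 and C2 sit in `O[CH:5]=[CH2:2]`, while C7 and N9 sit in `O=[C:7]=[NH:9]`. Two ring bonds must therefore go: C2-C7 breaks, and C5-N9 breaks. The two ring bonds that remain are C5-C2, which rises to a double bond, and N9-C7, which rises to a double bond. One molecule becomes two, and the reacting atoms form a ring of four atoms at the transition state.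

What do the members share?

What makes these reactions one class: C2-C7 and C5-N9 break, and C5-C2 and N9-C7 change their bond order; one reactant molecule; the RGD1 data set, computed anew at B3LYP-D3(BJ)/def2-SVP. Nothing else is shared by rule. The numbers of the class are counted over the 40 reactions of this class from the RGD1 data set that we have computed anew, each with a path of our own that joins its two ends.

Before an energy is named, the convention: the level is ωB97M-V/def2-TZVP//B3LYP-D3(BJ)/def2-SVP in the gas phase and the energies are given in electronic energy, unless something else is named; a barrier is counted from the minimum at the reactant end of the path. The anchor is a median barrier of the class of 51.0 kcal/mol in electronic energy above the minimum at the reactant end of the path. How wide is the spread around it? At one end stands a 10th-percentile barrier of the class of 37.8 kcal/mol. At the other end stands a 90th-percentile barrier of the class of 75.7 kcal/mol.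

Now the estimate for the case in hand. Here the class card's estimate of 51.8 kcal/mol for the barrier in electronic energy above the minimum at the reactant end of the path at ωB97M-V/def2-TZVP//B3LYP-D3(BJ)/def2-SVP in the gas phase, made without this reaction, came out 7.8 kcal/mol too high. What does the card's own record of such estimates look like? Its test on itself yields a mean absolute error of 11.5 kcal/mol for the card's own estimate of the barrier in electronic energy (the median of the other members), each member left out in turn. As a count, for 5% of the members the left-out estimate lies within two kcal/mol of the calculated barrier.

Next come this reaction's own energies. For the opening of the ring the calculation finds a barrier of 44.0 kcal/mol in electronic energy above the minimum at the reactant end of the path at ωB97M-V/def2-TZVP//B3LYP-D3(BJ)/def2-SVP in the gas phase. Between the two ends of the path lies a reaction energy of 9.9 kcal/mol in electronic energy between the minima at the two ends of the path at ωB97M-V/def2-TZVP//B3LYP-D3(BJ)/def2-SVP in the gas phase. As for where the saddle point lies on the path, this is a late transition state.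

The lengths remain. What does the class offer for the two breaking bonds? Its transition states show a median C5-N9 length of 2.20 Å at the transition states of the class and a 90th-percentile C2-C7 length of 2.57 Å. For one bond of this reaction, the class card's estimate of 1.89 Å for C2-C7 at the transition state, made without this reaction, came out 0.07 Å too long. For the other, the class card's estimate of 2.14 Å for C5-N9 at the transition state, made without this reaction, came out 0.23 Å too short. The optimised saddle point itself has C2-C7 at 1.82 Å and C5-N9 at 2.37 Å at the transition state. Which of the two breaking bonds has come further there? To speak of progress a definition is needed: bond orders are Wiberg bond orders in the IAO basis, at B3LYP-D3(BJ)/def2-SVP. By that yardstick, at the transition state, C5-N9 is further along than C2-C7.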